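Start from the drawing. In `O=S(=O)(c1ccccc1)[N:3]=[N+:8]=[N-:4].[CH2:5]=[CH2:1]>>O=S(=O)(c1ccccc1)[N:3]1[N:8]=[N:4][CH2:1][CH2:5]1`, N3 carries the phenylsulfonyl group, N8 is the central, formally positive atom of the azide, and N4 is its unsubstituted, formally negative end. The partner has two bare methylene ends, C1 and C5, with no substituent on either. The step drawn here, read from left to right, is a 1,3-dipolar cycloaddition of an azide to an alkene. Across the arrow, the drawing shows two new bonds: N3-C5 forms and N4-C1 forms, which closes a ring of five atoms. C5-C1 drops to a single bond, as does N3-N8.

How high does the saddle point between these two ends stand, and what does the word barrier mean for it? Which kind of energy is quoted, from which zero, and by which method? A convention has to come ahead of any number: unless the sentence names something else, read every energy as electronic energy at ωB97M-V/def2-TZVP on geometries from B3LYP-D3(BJ)/def2-SVP in the gas phase and every barrier as measured from the separated molecules. Under it, the calculation finds an 18.9 kcal/mol barrier above the separated molecules, in electronic energy at ωB97M-V/def2-TZVP//B3LYP-D3(BJ)/def2-SVP in the gas phase.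

The bare electronic energy is the starting point for the other kinds. The next kind brings a 20.6 kcal/mol barrier above the separated molecules, in electronic energy with zero-point energy at ωB97M-V/def2-TZVP//B3LYP-D3(BJ)/def2-SVP in the gas phase. One kind further on, the saddle point carries a 19.6 kcal/mol barrier above the separated molecules, in enthalpy at ωB97M-V/def2-TZVP//B3LYP-D3(BJ)/def2-SVP in the gas phase. The free energies open with a 31.7 kcal/mol barrier above the separated molecules, in free energy (harmonic, 1 atm) at ωB97M-V/def2-TZVP//B3LYP-D3(BJ)/def2-SVP in the gas phase. A separate treatment of the low modes leads to a 32.1 kcal/mol barrier above the separated molecules, in free energy (low modes after Grimme, 1 atm) at ωB97M-V/def2-TZVP//B3LYP-D3(BJ)/def2-SVP in the gas phase. For a dissolved species, the standard state is the fixed reference concentration to which its free energy refers. A change of standard state brings a 29.8 kcal/mol barrier above the separated molecules, in free energy (harmonic, 1 M) at ωB97M-V/def2-TZVP//B3LYP-D3(BJ)/def2-SVP in the gas phase. The same change, applied with the separate treatment of the low modes, gives a 30.2 kcal/mol barrier above the separated molecules, in free energy (low modes after Grimme, 1 M) at ωB97M-V/def2-TZVP//B3LYP-D3(BJ)/def2-SVP in the gas phase.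

Now the structures stay as they are, and the method alone changes. With the saddle point and the minima on both sides kept as optimised at B3LYP-D3(BJ)/def2-SVP, the barrier in electronic energy above the separated molecules in the gas phase comes to 13.0 kcal/mol at B3LYP-D3(BJ)/def2-SVP, 16.0 kcal/mol at B3LYP-D3(BJ)/def2-TZVP, 12.8 kcal/mol at PBE0-D3(BJ)/def2-SVP, 15.1 kcal/mol at PBE0-D3(BJ)/def2-TZVP and 18.9 kcal/mol at ωB97M-V/def2-TZVP. Set against the level of the geometry, going from B3LYP-D3(BJ)/def2-SVP to B3LYP-D3(BJ)/def2-TZVP//B3LYP-D3(BJ)/def2-SVP, in electronic energy in the gas phase, raises the barrier, counted from the separated molecules, by 3.0 kcal/mol. On the same comparison, going from B3LYP-D3(BJ)/def2-SVP to PBE0-D3(BJ)/def2-SVP//B3LYP-D3(BJ)/def2-SVP, in electronic energy in the gas phase, moves the barrier, counted from the separated molecules, by 0.2 kcal/mol: the two values count as about the same. Completing the comparison, going from B3LYP-D3(BJ)/def2-SVP to PBE0-D3(BJ)/def2-TZVP//B3LYP-D3(BJ)/def2-SVP, in electronic energy in the gas phase, raises the barrier, counted from the separated molecules, by 2.1 kcal/mol.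

What remains is the medium around the molecules, here in four continuum treatments. Going from the gas phase to a conductor-like polarizable continuum model of acetonitrile at B3LYP-D3(BJ)/def2-SVP, in electronic energy, moves the barrier, counted from the separated molecules, by 0.4 kcal/mol: the two values count as about the same. Next, going from the gas phase to the SMD (solvation model based on density) continuum model of acetonitrile at B3LYP-D3(BJ)/def2-SVP, in electronic energy, lowers the barrier, counted from the separated molecules, by 1.6 kcal/mol. Then, going from the gas phase to a conductor-like polarizable continuum model of toluene at B3LYP-D3(BJ)/def2-SVP, in electronic energy, moves the barrier, counted from the separated molecules, by 0.3 kcal/mol: the two values count as about the same. Finally, going from the gas phase to the SMD (solvation model based on density) continuum model of toluene at B3LYP-D3(BJ)/def2-SVP, in electronic energy, lowers the barrier, counted from the separated molecules, by 1.4 kcal/mol.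

Where does the step lead? The step has a reaction energy that comes to -23.2 kcal/mol between the minima at the two ends of the path, in electronic energy at B3LYP-D3(BJ)/def2-SVP in the gas phase. It also has a reaction energy that comes to -27.2 kcal/mol between the minima at the two ends of the path, in electronic energy at ωB97M-V/def2-TZVP//B3LYP-D3(BJ)/def2-SVP in the gas phase.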